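Take the drawing and read the groups on it, atom by atom: `C/[N:3]=[C:4](\C)[CH-:8][N+:5]#[C:9]c1ccc(Br)cc1>>C[n:3]1[c:4](C)[cH:8][n:5][c:9]1-c1ccc(Br)cc1`. As drawn, from left to right, this step is a ring closure of a C-imidoyl nitrile ylide to an imidazole. What sits at the reacting atoms on the left? Start at N3: it carries a methyl group and is double-bonded to C4. C4 carries a second methyl group and is singly bonded to C8. C8 bears one hydrogen and the formal negative charge. Next to it stands N5 with the formal positive charge, and N5 is joined by a triple bond to C9. At the end of the chain, C9 carries the aryl group, a phenyl ring with bromine on the carbon opposite the point of attachment.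

How many atoms lie along that chain? Five: N3, C4, C8, N5, C9. Which two must meet? The two at its ends, N3 and C9. Now draw the imidazole with localised double bonds and set it beside the left side. Which bonds change? One bond forms, C9-N3, and none breaks. C9-N5 drops from a triple bond to a double bond. C4-N3 drops to a single bond. C8-C4 rises to a double bond.

What is new on the right? A five-membered ring with two nitrogens, closed by that new bond. N3 now bears its methyl group and two ring bonds, and C9 bears the aryl group between the two ring nitrogens. N5 carries no group beyond its two ring bonds, and neither formal charge remains.

Counted from the reactant at its lowest located minimum: electronic energies, gas phase, geometries from B3LYP-D3(BJ)/def2-SVP throughout. Between B3LYP-D3(BJ)/def2-SVP and ωB97M-V/def2-TZVP this step's barrier moves by +1.0 kcal/mol: from 1.3 kcal/mol to 2.3 kcal/mol. Eight of ten of the 40 steps of its class computed alike show a move between -0.9 kcal/mol and +1.0 kcal/mol, with a median of -0.5 kcal/mol: this step lies at the upper edge of that span. A small median move, -0.5 kcal/mol: what counts on a next step of this class computed alike is the allowance, 1.5 kcal/mol around the barrier at B3LYP-D3(BJ)/def2-SVP with the median added: it held in eight of ten or more of these steps. For this step the sum is 0.8 kcal/mol and the barrier at ωB97M-V/def2-TZVP 2.3 kcal/mol: 1.5 kcal/mol apart, within the allowance; with nothing added the two barriers lie 1.0 kcal/mol apart; this step is one of the 40 steps counted.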